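`C/N=[C:8](\C)[N+:3]([NH-:9])=[C:4](C)C`

C8 carries a methyl group and a double bond to a nitrogen that bears a further methyl group; C4 carries two methyl groups; N9 carries one hydrogen: `C/N=[C:8](\C)[N+:3]([NH-:9])=[C:4](C)C>>C/N=[C:8](\C)[NH:9][N:3]=[C:4](C)C`.

The steps of one class all share one pattern of changing bonds between the same elements; in this step a carbon-nitrogen bond forms and a carbon-nitrogen bond breaks; the members are steps that start from one molecule, taken from two public data sets and computed anew. Membership goes by the changing bonds and by which of them share an atom, not by what else the molecule bears; the largest member has 9 non-hydrogen atoms.

How are the reacting atoms joined in the reactant? N3 stands at the centre of an open chain, with a positive formal charge and three neighbours: C8 and N9 by single bonds, C4 by a double bond. N9 has a negative formal charge, and N3 is its sole neighbour among the non-hydrogen atoms. The two formal charges stand on adjacent atoms.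

Which bonds change? C8-N3 breaks and N9-C8 forms in the same step. C8 is the atom that changes partner: it is bonded to one nitrogen of the adjacent pair in the reactant and to the other in the product.

What is new in the product? The new bond is N9-C8. N9 now bears C8, N3 and its hydrogen, N3 has N9 and C4 as its two neighbours, and neither nitrogen has a formal charge.

The two barriers told here count from the minimum at the reactant end of the path; in this class one molecule passes through the saddle point; all at B3LYP-D3(BJ)/def2-SVP in the gas phase, the geometries and harmonic frequencies too. Zero-point energy is what a molecule's vibrations keep at absolute zero; a barrier takes in its change from starting point to saddle point. The electronic barrier of this step, 29.8 kcal/mol, becomes 28.3 kcal/mol with zero-point energy: the correction amounts to -1.5 kcal/mol. -2.2 kcal/mol is the median correction over 49 of the class's steps, and -3.1 kcal/mol to -1.4 kcal/mol holds four in five of them; the step told here lies inside that range. With 2.2 kcal/mol taken off, the electronic barrier met the barrier with zero-point energy within 0.9 kcal/mol in at least four of five counted steps; the same serves for a further step of the class. For this step the median correction gives 27.6 kcal/mol, the computed barrier 28.3 kcal/mol: a gap of 0.7 kcal/mol, inside the margin.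

How often such an estimate holds was counted on some computed cases of the class; for further cases it may hold less often.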